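The forecaster's first thought on seeing the two structures was that the step should come easily. The drawing in question is `CC(C)(C1CC1)[C:7]#[CH:1].C[BH:4]C>>CC(C)(C1CC1)/[CH:7]=[CH:1]/[B:4](C)C`. As drawn, from left to right, this step is a hydroboration of an alkyne by a free monomeric borane, boron and hydrogen adding to one side over four centres. Partner A is `[CH:1]#[C:7]C(C)(C)C1CC1`, which bears C1 and C7, and partner B is `C[BH:4]C`, which bears H4 and B4. C1 is the terminal alkyne carbon. C7 is the internal one, bonded to a quaternary carbon that bears two methyl groups and a cyclopropyl ring. As drawn, C1-B4 and C7-H4 form and B4-H4 breaks.

What has to be known before a claim of ease can stand? First, how high the climb is. The forecaster expected the free-energy cost to include the loss of translational and rotational freedom as two molecules come together. Second, what the atoms look like at the top. The forecaster pictured C1-B4 as still stretched relative to the final bond. It expected the hydrogen to stay mostly on boron and far from C7. Third, how much of the change should be done by then. The forecaster judged that the alkyne would be only partly bent and the B4-H4 bond only moderately elongated, and that the saddle point should resemble the reactants. It reasoned that a strongly exergonic reaction should also push the transition state early.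

Each of these claims needs a number, and each number needs its terms fixed: unless something else is named, an energy here is a free energy (harmonic, 1 atm) at ωB97M-V/def2-TZVP on geometries from B3LYP-D3(BJ)/def2-SVP in the gas phase, and a barrier is counted from the separated molecules. How high, then, is the climb? The calculation gives a 15.5 kcal/mol barrier in free energy (harmonic, 1 atm) above the separated molecules at ωB97M-V/def2-TZVP//B3LYP-D3(BJ)/def2-SVP in the gas phase. The blind forecast of 14.0 kcal/mol for the barrier in free energy (harmonic, 1 atm) above the separated molecules at ωB97M-V/def2-TZVP//B3LYP-D3(BJ)/def2-SVP in the gas phase was 1.5 kcal/mol too low, which counts as a hit.

What is spent on reshaping the two molecules at the top? The electronic distortion energy of partner A at B3LYP-D3(BJ)/def2-SVP in the gas phase, 7.3 kcal/mol, is smaller than that of partner B, 18.9 kcal/mol. Set against this stands an electronic interaction energy of -26.4 kcal/mol between the two distorted partners at the transition state at B3LYP-D3(BJ)/def2-SVP in the gas phase. And what does the whole step deliver? Across it comes a reaction energy in free energy (harmonic, 1 atm) between the separate, relaxed molecules of the two sides at ωB97M-V/def2-TZVP//B3LYP-D3(BJ)/def2-SVP in the gas phase that comes to -34.0 kcal/mol.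

Does the path pause anywhere on its way? The path runs in one stage, through a saddle point with a single imaginary frequency of 252i cm-1.

Now the atoms at that saddle point, one contact at a time. The optimised structure has C1-B4 at 1.78 Å at the transition state, against C1-B4 at 1.56 Å at the product end of the path. The blind forecast of 1.90 Å for C1-B4 at the transition state was 0.12 Å too long, which counts as a hit.

The contact between the hydrogen and its new carbon needs the same check. Here the geometry offers C7-H4 at 1.94 Å, against C7-H4 at 1.10 Å at the product end of the path. The blind forecast of 1.70 Å for C7-H4 at the transition state was 0.24 Å too short.

That leaves the bond that has to break. Its computed value is B4-H4 at 1.24 Å, against B4-H4 at 1.21 Å at the reactant end of the path.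

Which motion carries the molecule across the saddle point? Of the stretching of the three forming and breaking bonds in the imaginary mode, C7-H4 makes up 85%.

Lengths alone leave one question open, and bond orders are the measure to bring in for it: by bond order is meant the Wiberg bond order in the IAO basis, by charge the IAO charge, at B3LYP-D3(BJ)/def2-SVP. How much of each change has been made at the top? C1-B4 stands at 49% of its change in bond order at the transition state, C7-H4 stands at 10% of its change in bond order, and B4-H4 stands at 17% of its change in bond order. Taking the three bonds at once, on average the three forming and breaking bonds stand at 25% of their change in bond order, with a synchronicity of 0.54 at the transition state. The blind forecast that the transition state would be early holds: the saddle point is early.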